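The step runs as follows: `[Rh+2:3]<-1<-2<-3<-4(<-[cH]5[cH]1[cH-]4[cH]2[cH]35)(<-[n:1]1c(c(ccc1)COc1c(c(ccc1)F)C=O)-c1[cH:6]cnn1C(C)C)[O:2]C(=[O:5])C>>[Rh+2:3]<-1<-2<-3<-45(<-[n:1]6cccc(c6-c6n(C(C)C)nc[c:6]65)COc5cccc(F)c5C=O)(<-[O:2]=C([OH:5])C)<-[cH]5[cH]4[cH-]1[cH]3[cH]25`

Walk in from the aldehyde end of the starting form. A benzene ring carries a formyl group flanked by a fluorine and an ether oxygen. That oxygen leads through a methylene to a pyridine ring, and the neighbouring pyridine carbon bears a pyrazole ring. The pyrazole joins through the carbon beside C6, which holds H6, and the pyrazole nitrogen at that junction carries an isopropyl group. The pyridine nitrogen N1 completes the walk at Rh3. The ligands on Rh3 at the start include cyclopentadienyl and acetate. O2 holds the metal, and O5 sits on the same carbon as a carbonyl oxygen. At the start C6 touches Rh3, though no bond is drawn. As drawn, Rh3-C6 and H6-O5 form, and C6-H6 breaks. The step is a carbon-hydrogen cleavage at rhodium in which a bound carboxylate takes the hydrogen. The complex is a singly charged cation, treated without a counterion. Both geometries and energies are those of a neural network potential, OrbMol v2. The barrier counts from the form with one free carboxylate arm, not from the chelate. This is one step of the cycle, from a complex taken as formed.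

The forecaster saw the structures, the kind of step and a remark on the starting form, and no number, and took the metal for a cationic, fairly electrophilic centre, made somewhat more electron-poor by its bare ring. It reasoned that the pyridine nitrogen anchored the substrate and pressed the electron-rich C6 against Rh3, giving a pre-organised side-on complex with O5 pointing at H6. The costly work of opening a chelate and bringing the bond to the metal counted as already paid, leaving mostly a proton shift to a basic oxygen nearby. A nucleophilic pyrazole carbon able to carry positive charge promised a further saving, while strain in the new metallacycle and twisting of the ring pair took a little of it back, and it settled on a small barrier. For the product it weighed a strong metal-aryl bond against acetic acid as a weaker donor than acetate and, with no charge separation, called the step moderately downhill. It pictured the saddle point as a proton transfer, with the metal-carbon bond almost formed, the carbon-hydrogen bond well stretched and the hydrogen about midway to O5.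

OrbMol v2 imitates ωB97M-V/def2-TZVPD, and a small network trained at this level on like steps corrected the electronic energies. Electronic energies hold no zero-point energy, and a hydrogen moves in this step. The scale is gas-phase electronic energy, from the starting form. The calculation shows a climb of 12.7 kcal/mol to the saddle point. The barrier is that of one initial conformer. For the barrier the forecast came to 7.0 kcal/mol, 5.7 kcal/mol too low. Counted from the start, the final form is 1.8 kcal/mol higher, and the final form faces 10.9 kcal/mol for the reverse step. For the end minus the start the guess came to -5.0 kcal/mol, 6.8 kcal/mol too low.

Rh3-C6 is 2.37 Å at the outset, 2.13 Å at the top and 2.01 Å at the finish. For Rh3-C6 in the transition structure the guess stood at 2.17 Å, 0.04 Å too long. At the outset C6-H6 is 1.08 Å, at the top 1.35 Å. The guess for C6-H6 at the transition state, 1.36 Å, came out 0.01 Å too long. H6-O5 is 1.26 Å at the top and 0.99 Å at the finish. Rh3-N1 is 2.11 Å at the outset, 2.10 Å at the top and 2.10 Å at the finish, and Rh3-O2 is 2.03 Å at the outset, 2.07 Å at the top and 2.13 Å at the finish. The angle C6-H6-O5 measures 175° at the top, and the angle O2-Rh3-C6 measures 94° at the top. The angle N1-Rh3-C6 is 80° at the top and 78° at the finish.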